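`CC(=O)[N-:9]/[N+:8](C)=[N:1]/C.CO/[CH:2]=[CH:3]/C>>CO[C@H:2]1[N:1](C)[N:8](C)[N:9](C(C)=O)[C@@H:3]1C`

`CC(=O)[N-:9]/[N+:8](C)=[N:1]/C.C/[CH:3]=[CH:2]/OC(F)(F)F>>CC(=O)[N:9]1[N:8](C)[N:1](C)[C@@H:2](OC(F)(F)F)[C@@H:3]1C`

The two reactions drawn here belong to one class: read from left to right, each is a 1,3-dipolar cycloaddition of an azimine to an alkene.

Same in both: the azimine, a chain of three nitrogens. N9 carries an acetyl group and the formal minus charge. N8, in the middle, carries a methyl and the formal plus charge. N1 carries a methyl and is drawn double-bonded to N8. Also the same in both: the alkene C2-C3, with a methyl on C3.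

Two bonds form in each reaction, N1-C2 and N9-C3, and no bond is drawn as breaking. N1-N8 drops to a single bond. C2-C3 drops to a single bond as well. The formal charges on N8 and N9 are gone in the drawn products.

The one group that changes stands on C2: a methoxy group in the methoxy member, a trifluoromethoxy group in the trifluoromethoxy member. Its oxygen is bonded directly to C2, so the change sits right on a reacting atom, the one that gains the new bond to N1. The three fluorines stand on the carbon beyond that oxygen.

Each product is a saturated five-membered ring of three nitrogens and two carbons. Going round it: N1, N8, N9, C3, C2, then back to N1. N1 and N8 keep their methyls, N9 its acetyl group, C3 its methyl, and C2 the group that differs.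

Each structure is the one optimised at B3LYP-D3(BJ)/def2-SVP, whatever the level of its energy; for either member a barrier is the height above the separated molecules; the numbers compared are electronic energies in the gas phase; a gap is called only where it is larger than 1.0 kcal/mol. The members are compared by their exo transition states, and the endo ones are left out. Endo and exo go by the alkene's methyl group here, and not by its ether group.

The methoxy member's barrier stands at 9.1 kcal/mol and the trifluoromethoxy member's at 4.7 kcal/mol at B3LYP-D3(BJ)/def2-SVP; the trifluoromethoxy member's is the lower by 4.4 kcal/mol.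

The methoxy member comes to a barrier of 15.6 kcal/mol at B3LYP-D3(BJ)/def2-TZVP, the trifluoromethoxy member to one of 11.7 kcal/mol: the two lie 3.9 kcal/mol apart, and the trifluoromethoxy member has the lower barrier.

From B3LYP-D3(BJ)/def2-SVP to B3LYP-D3(BJ)/def2-TZVP the methoxy member's barrier moves by +6.5 kcal/mol and the trifluoromethoxy member's by +7.0 kcal/mol; taken as the trifluoromethoxy member's barrier less the methoxy member's, the gap is -4.4 kcal/mol at B3LYP-D3(BJ)/def2-SVP and -3.9 kcal/mol at B3LYP-D3(BJ)/def2-TZVP, a move of 0.5 kcal/mol.

Across 189 counted pairs of 162 reactions in this class, barriers move by 6.3 kcal/mol in the median, gaps by 0.7 kcal/mol, each taken without its sign; in eight of ten pairs the gap moves by 1.3 kcal/mol at most; the order that is called at B3LYP-D3(BJ)/def2-SVP, in 117 pairs, stands at B3LYP-D3(BJ)/def2-TZVP in 86, is turned round in none and is too close to call in 31; this pair is one of those counted.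

Should a further pair of this class come up, carry the gap over from B3LYP-D3(BJ)/def2-SVP to B3LYP-D3(BJ)/def2-TZVP unchanged and allow 1.3 kcal/mol, which covers eight cases of ten; against a gap's 0.7 kcal/mol, a barrier's own median move is 6.3 kcal/mol: twice as much or more; these numbers leave aside how near either level comes to the truth.

This pair's own move of the gap, 0.5 kcal/mol, lies within the 1.3 kcal/mol that covers eight cases of ten; and the order stands: the lower barrier is the trifluoromethoxy member's at B3LYP-D3(BJ)/def2-SVP and at B3LYP-D3(BJ)/def2-TZVP.

How often such an estimate holds was counted on some computed cases of the class; for further cases it may hold less often.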